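Start with the ring in which the bonds change: at the saddle point the reacting atoms form a ring of five atoms, and you can find those five in the reaction as drawn, `COC[N:8]=[N+:3]=[N-:2].CN(C)[CH:4]=[CH2:5]>>COC[N:8]1[N:3]=[N:2][C@@H:4](N(C)C)[CH2:5]1`. The step drawn here, read from left to right, is a 1,3-dipolar cycloaddition of an azide to an alkene.

What are the two molecules? One is the azide `COC[N:8]=[N+:3]=[N-:2]`, a chain of three nitrogens. Its end atom N2 carries a formal negative charge and has no other neighbour. The middle atom N3 carries a formal positive charge. N8, at the other end of the chain, bears a methylene group, and that methylene is joined to the oxygen of a methoxy group. That makes a methoxymethyl group on N8.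

The other molecule is the alkene `[CH2:5]=[CH:4]N(C)C`. Which carbon is which? C4 is the inner alkene carbon: it bears one hydrogen and, through nitrogen, the dimethylamino group. C5 is the methylene end, with two hydrogens.

Now, which bonds change? Two bonds form, each joining one end of the azide to one end of the alkene. N8-C5 forms between the substituted nitrogen and the methylene end. N2-C4 forms between the terminal nitrogen and the carbon that bears the dimethylamino group. N8-N3 drops to a single bond, and C5-C4 drops to a single bond. And N3-N2? You will see it drawn as a double bond on both sides of the reaction.

What is new in the product `COC[N:8]1[CH2:5][C@H:4](N(C)C)[N:2]=[N:3]1`? It has a ring of three nitrogens and two carbons, closed by the two new bonds, and it carries no formal charges. The ring bears the methoxymethyl group on N8 and the dimethylamino group on C4, which is drawn as a stereocentre.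

Counted from the separated molecules; in this class two molecules meet at the saddle point; all at B3LYP-D3(BJ)/def2-SVP in the gas phase, the geometries and harmonic frequencies too. Added here is the change in zero-point energy, the energy that a molecule's vibrations keep even at absolute zero. In electronic energy 17.3 kcal/mol, with zero-point energy 18.3 kcal/mol: this reaction's correction comes to +1.0 kcal/mol. Over 470 counted reactions of the class: a median of +1.1 kcal/mol, +0.9 kcal/mol to +1.4 kcal/mol for four in five. What to try on a further reaction of the class: add 1.1 kcal/mol, allow a margin of 0.3 kcal/mol; at least four cases in five stayed inside that. Here: 17.3 kcal/mol plus 1.1 kcal/mol makes 18.4 kcal/mol, against 18.3 kcal/mol computed: 0.1 kcal/mol apart, inside the margin.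

How often such an estimate holds was counted on some computed cases of the class; for further cases it may hold less often.

On the same geometries the more reliable ωB97M-V/def2-TZVP gives this step an electronic barrier of 24.7 kcal/mol.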